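`Fc1cccc([C:4]#[N+:8][O-:6])c1.CS[C:9]#[C:3]C`

How does the barrier of this ring-forming reaction change when the group on C9 is swapped, and what goes along with it?

Let us take that slowly and begin with the drawing, using the methylthio member as our example: `Fc1cccc([C:4]#[N+:8][O-:6])c1.CS[C:9]#[C:3]C>>CS[c:9]1[c:4](-c2cccc(F)c2)[n:8][o:6][c:3]1C`. Look at the atoms that react and at what they carry. In `[O-:6][N+:8]#[C:4]c1cccc(F)c1`, C4 carries a fluorophenyl ring and is triply bonded to N8, and N8 holds O6; N8 has a formal plus charge and O6 a formal minus charge. In `C[C:3]#[C:9]SC`, C9 and C3 are joined by a triple bond. C3 carries a methyl group, and C9 carries the methylthio group through its sulfur atom. Two new bonds are needed to reach the product `CS[c:9]1[c:4](-c2cccc(F)c2)[n:8][o:6][c:3]1C`: C4-C9 forms and O6-C3 forms. The new ring in that product has five atoms: C4, N8, O6, C3 and C9.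

Now set the other partners beside this one: `C[C:3]#[C:9]CO` for the hydroxymethyl member, `C[C:3]#[C:9]C(F)(F)F` for the trifluoromethyl member, `C[C:3]#[C:9]Br` for the bromo member and `C[C:3]#[C:9]OC` for the methoxy member. All five use the same fluorophenyl molecule, and all five have the methyl group on C3. The group that varies sits directly on C9, the carbon that bonds to C4. At the transition state of every member the reacting atoms form a ring of five atoms. The members differ in the atom bonded to C9. In the methylthio, methoxy and bromo members that atom is sulfur, oxygen and bromine in turn. In the hydroxymethyl and trifluoromethyl members it is a carbon atom, and the hydroxyl oxygen or the three fluorines are attached to that carbon.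

That leaves two questions. How high is the barrier for each group? And which other quantity changes from member to member along with it?

Before any energy, a word on the convention: the setting, unless another is named: electronic energy, ωB97M-V/def2-TZVP//B3LYP-D3(BJ)/def2-SVP, the gas phase, with a barrier measured from the separated molecules. Begin with the methylthio and hydroxymethyl members: the barrier in electronic energy above the separated molecules at ωB97M-V/def2-TZVP//B3LYP-D3(BJ)/def2-SVP in the gas phase for the methylthio member, 14.3 kcal/mol, and that for the hydroxymethyl member, 15.0 kcal/mol, are about the same. Turn next to the bromo and methoxy members: the barrier in electronic energy above the separated molecules at ωB97M-V/def2-TZVP//B3LYP-D3(BJ)/def2-SVP in the gas phase for the bromo member, 15.6 kcal/mol, and that for the methoxy member, 15.9 kcal/mol, are about the same. The trifluoromethyl member remains, and here the lowest barrier in electronic energy above the separated molecules at ωB97M-V/def2-TZVP//B3LYP-D3(BJ)/def2-SVP in the gas phase in the series is 12.4 kcal/mol, for the trifluoromethyl member. Across the five members the calculation finds a range of 3.5 kcal/mol between the lowest and the highest value of the barrier in electronic energy above the separated molecules at ωB97M-V/def2-TZVP//B3LYP-D3(BJ)/def2-SVP in the gas phase in the series.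

Now look at the transition state itself, starting with the convention for bonds: bond orders are Wiberg bond orders in the IAO basis, at B3LYP-D3(BJ)/def2-SVP. How far have the two new bonds come? The transition state is early in all five members. C4-C9 and O6-C3 are about equally far along at the transition state of the methylthio member, and at the transition state of the trifluoromethyl member, C4-C9 and O6-C3 are about equally far along. The methoxy member deserves a look too. C4-C9 stands at 21% of its change in bond order at the transition state of the methoxy member, and O6-C3 stands at 16% of its change in bond order.

Distances can be read for all five members, so keep your eye on the two gaps between the atoms that are about to bond. The optimised structures have C4-C9 at 2.28 Å and O6-C3 at 2.28 Å at the transition state of the methylthio member, C4-C9 at 2.23 Å and O6-C3 at 2.32 Å at the transition state of the hydroxymethyl member and C4-C9 at 2.31 Å and O6-C3 at 2.24 Å at the transition state of the trifluoromethyl member. They also have C4-C9 at 2.28 Å and O6-C3 at 2.31 Å at the transition state of the bromo member and C4-C9 at 2.25 Å and O6-C3 at 2.37 Å at the transition state of the methoxy member.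

Does the O6-C3 distance at the transition state go along with the barrier here?

Among the five members, in every pair that differs in both, the lower barrier in electronic energy above the separated molecules at ωB97M-V/def2-TZVP//B3LYP-D3(BJ)/def2-SVP in the gas phase goes with the shorter O6-C3 distance at the transition state; in one further pair the barrier differs though that distance does not.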